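The forecaster could see the drawn structures, the list of bonds that change, the level of theory and the medium. No energy, no length and no bond order of the calculation was before it.

What do the drawings show? Two open-chain molecules come together as `Cl/[CH:8]=[CH:5]/[CH:3]=[CH2:9].N#C/[CH:1]=[CH:7]/Cl>>N#C[C@H:1]1[CH2:9][CH:3]=[CH:5][C@H:8](Cl)[C@@H:7]1Cl`, and partner A is `[CH2:9]=[CH:3]/[CH:5]=[CH:8]/Cl`, which bears C3, C5, C8 and C9, and partner B is `N#C/[CH:1]=[CH:7]/Cl`, which bears C1 and C7. In partner A a chlorine atom stands on C8, and C9 is a plain methylene end. In partner B the cyano group stands on C1 and a chlorine atom on C7. C9-C1 forms and C8-C7 forms, so a ring of six carbon atoms closes in the product `N#C[C@H:1]1[CH2:9][CH:3]=[CH:5][C@H:8](Cl)[C@@H:7]1Cl`. Along the carbon chain of partner A, C3-C5 rises to a double bond while C3-C9 and C5-C8 drop to single bonds, and in partner B, C1-C7 drops to a single bond. The path treated is the exo one.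

Which of the two new bonds would be the shorter at the saddle point? The forecaster mistakenly reasoned that the cyano group makes C1 the more electrophilic end of partner B, though that end is in fact the far carbon atom, C7. On that mistaken premise, it thought that C7 with its chlorine atom would be less activated. The forecaster judged C9 to be the more nucleophilic end of partner A, since C9 carries no substituent. From this it expected C9-C1 to be the shorter and more advanced contact. It expected C8-C7, which joins the two carbon atoms that bear chlorine, to be noticeably longer.

How high would the barrier be? The forecaster argued that a single cyano group should pull only moderately on partner B. It thought that the chlorine atoms on both partners would offset part of that pull. The barrier should therefore lie where moderately activated cycloadditions of this kind lie, in the forecaster's view.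

Where on the path would the saddle point sit? The forecaster pictured both new bonds as still much longer than their final values. It expected the double bonds to be only partly disturbed, so the transition state should be early.

Now the calculated geometry, one contact at a time. The optimised saddle point, in which the reacting atoms make a ring of six, has C9-C1 measuring 2.31 Å at the transition state. On this distance, the forecast of 2.15 Å for C9-C1 came out 0.16 Å too short.

The other contact joins the two carbon atoms that carry chlorine. Here the calculation finds C8-C7 measuring 2.18 Å. The forecast of 2.45 Å for C8-C7 came out 0.27 Å too long. Set side by side, C9-C1 at the transition state, 2.31 Å, is longer than C8-C7, 2.18 Å.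

How much bonding do these distances carry? A word on the measures: bond orders are Wiberg bond orders in the IAO basis and charges are IAO charges, at B3LYP-D3(BJ)/def2-SVP. The new contacts show a C9-C1 bond order of 0.33 at the transition state and a C8-C7 bond order of 0.38. Within partner A the middle bond stands with a C3-C5 bond order of 1.39, and within partner B the double bond as drawn appears with a C1-C7 bond order of 1.41. By the same count, on average the two forming bonds stand at 36% of their change in bond order. As to the place of the saddle point on the path, the blind forecast that the transition state would be early holds: the transition state is early.

What does the climb cost? For the energies, the level is M06-2X/def2-TZVP//B3LYP-D3(BJ)/def2-SVP in the gas phase and the energies are given in enthalpy, unless something else is named; a barrier is counted from the separated molecules. The reaction as a whole comes with a -40.1 kcal/mol reaction energy in enthalpy between the separate, relaxed molecules of the two sides at M06-2X/def2-TZVP//B3LYP-D3(BJ)/def2-SVP in the gas phase. Between the two sides stands a 20.3 kcal/mol barrier in enthalpy above the separated molecules at M06-2X/def2-TZVP//B3LYP-D3(BJ)/def2-SVP in the gas phase. For that height, the blind forecast of 19.0 kcal/mol for the barrier in enthalpy above the separated molecules at M06-2X/def2-TZVP//B3LYP-D3(BJ)/def2-SVP in the gas phase came out 1.3 kcal/mol too low, which counts as a hit.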